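In `OC[CH2:7][NH:9][CH:4]=[O:2]` the nitrogen N9 carries one hydrogen, the formyl carbon C4 and the methylene carbon C7. C4 bears a hydrogen and is doubly bonded to the oxygen O2. C7 is the inner carbon of a two-carbon chain whose other end holds a hydroxyl group, and that hydroxyl group stays where it is throughout.

What has to change to reach `[H]/[N:9]=[CH:4]/[O:2][CH2:7]CO`? The methylene carbon moves from nitrogen to oxygen: C7-N9 breaks and C7-O2 forms. In the drawn structures C4-O2 drops to a single bond and N9-C4 rises to a double bond. The hydrogen on N9 remains on N9.

Which atoms take part at the saddle point? They are C7, N9, C4 and O2, and at the transition state these reacting atoms form a ring of four atoms. The saddle point and the minima on both sides of it were optimised at B3LYP-D3(BJ)/def2-SVP in the gas phase.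

How high is the climb to that ring, and where does the product end lie? For what comes next, energies are given in electronic energy at B3LYP-D3(BJ)/def2-SVP in the gas phase, unless something else is named, and a barrier is counted from the minimum at the reactant end of the path. The optimised structures yield a barrier of 70.2 kcal/mol in electronic energy above the minimum at the reactant end of the path at B3LYP-D3(BJ)/def2-SVP in the gas phase. Across the whole step the calculation finds a 21.8 kcal/mol reaction energy in electronic energy between the minima at the two ends of the path at B3LYP-D3(BJ)/def2-SVP in the gas phase.

What does the same functional give once its dispersion term is left out? Single points on the same set of structures lead to a barrier of 70.4 kcal/mol in electronic energy above the minimum at the reactant end of the path at B3LYP/def2-SVP//B3LYP-D3(BJ)/def2-SVP in the gas phase. In terms of the shift, set against B3LYP-D3(BJ)/def2-SVP, B3LYP/def2-SVP//B3LYP-D3(BJ)/def2-SVP moves the barrier, counted from the minimum at the reactant end of the path, by 0.2 kcal/mol, which counts as about the same, both in electronic energy in the gas phase. Between the two ends this level has a 21.2 kcal/mol reaction energy in electronic energy between the minima at the two ends of the path at B3LYP/def2-SVP//B3LYP-D3(BJ)/def2-SVP in the gas phase.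

What comes out at a level that differs in both functional and basis set? The next computed value is a barrier of 73.8 kcal/mol in electronic energy above the minimum at the reactant end of the path at M06-2X/def2-TZVP//B3LYP-D3(BJ)/def2-SVP in the gas phase. For this saddle point, set against B3LYP-D3(BJ)/def2-SVP, M06-2X/def2-TZVP//B3LYP-D3(BJ)/def2-SVP raises the barrier, counted from the minimum at the reactant end of the path, by 3.6 kcal/mol, both in electronic energy in the gas phase. The step as a whole comes with a 16.6 kcal/mol reaction energy in electronic energy between the minima at the two ends of the path at M06-2X/def2-TZVP//B3LYP-D3(BJ)/def2-SVP in the gas phase.

And the remaining level, which shares that basis set? Here the reacting ring stands at a barrier of 70.4 kcal/mol in electronic energy above the minimum at the reactant end of the path at ωB97M-V/def2-TZVP//B3LYP-D3(BJ)/def2-SVP in the gas phase. The two ends of the path are separated by a 17.6 kcal/mol reaction energy in electronic energy between the minima at the two ends of the path at ωB97M-V/def2-TZVP//B3LYP-D3(BJ)/def2-SVP in the gas phase. As for the shift, set against B3LYP-D3(BJ)/def2-SVP, ωB97M-V/def2-TZVP//B3LYP-D3(BJ)/def2-SVP moves the barrier, counted from the minimum at the reactant end of the path, by 0.2 kcal/mol, which counts as about the same, both in electronic energy in the gas phase.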